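What happens to the bonds in `CO[C:9]1=[C:6](OC)[C@H:4](OC(C)(C)C)[C:3]1=O>>CO[C:9](/[C:6](OC)=[CH:4]/OC(C)(C)C)=[C:3]=O`, and how high is the barrier?

Start with the bonds, taking them from the labels. C3-C4 breaks. That is the one bond lost outright, and no bond forms between atoms that are unbonded in the reactant. The other three changes are changes of order. C9-C6, the double bond of the ring, drops to a single bond. C3-C9, a single bond in the ring, rises to a double bond. C6-C4, also a single bond in the ring, rises to a double bond.

Now read the reactant atom by atom. It is a cyclobutenone, with a four-membered ring of carbon atoms running C3, C4, C6, C9 and back to C3. C3 is the carbonyl carbon. C9 and C6 each carry a methoxy group. C4 carries a hydrogen and a tert-butoxy group, and it is the one stereocentre of the molecule.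

Then read the product the same way. Opening the ring between C3 and C4 leaves an open chain that runs C3, C9, C6, C4. C3 keeps its oxygen and now bears two double bonds, one to that oxygen and one to C9, which makes it a ketene carbon. C9 and C6 keep their methoxy groups. C4 keeps its hydrogen and its tert-butoxy group but has three neighbours now, so the stereocentre is gone, and the product is drawn with a defined geometry at the C6-C4 double bond. Nothing leaves and nothing joins, so reactant and product are isomers, and the product is a vinylketene. The drawn count of double bonds goes from two to three, paid for with the one ring bond that is lost.

What remains is the height of the barrier to this opening.

Energies are electronic, at B3LYP-D3(BJ)/def2-SVP; the barrier is counted from the minimum at the reactant end of the path; each number in a solvent rests on single points at the gas-phase geometries and is set against the gas phase; 0.5 kcal/mol or less counts as about the same.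

The calculation gives the ring opening a barrier of 24.7 kcal/mol in the gas phase.

With the conductor-like model, acetonitrile raises the barrier by 0.7 kcal/mol; toluene raises it by 0.4 kcal/mol: the second counts as about the same as in the gas phase.

With SMD, acetonitrile raises the barrier by 1.0 kcal/mol; toluene raises it by 0.8 kcal/mol.

For each solvent the two continuum models, the conductor-like one and SMD, give barriers within 0.5 kcal/mol of each other.

By charge is meant the IAO charge.

The labelled atoms are C3, C4, C6 and C9, the ring carbons of the reactant as drawn, and at them C3-C4 breaks, C3-C9 rises to a double bond, C6-C4 rises to a double bond and C9-C6 drops to a single bond.

The labelled atoms bear about as much charge, whatever its sign, at the transition state as at the reactant end of the path.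

Of every 100 steps computed alike whose labelled atoms bear about as much charge, signs aside, at the transition state, acetonitrile in the conductor-like model lowers the barrier in 46, leaves it about the same in 36 and raises it in 18: this step is one of the 18 with the higher barrier; in SMD acetonitrile raises this step's barrier.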